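`COC[C:8]([CH:3]=[CH2:2])=[N+:6]=[N-:5]`

The carbon C8 of this diazo compound carries a methoxymethyl group, and two units branch from it: the vinyl unit C3 and C2, whose end C2 bears hydrogens alone, and the diazo nitrogens N6 and N5, with the formal positive charge on N6 and the formal negative charge on N5. The step as drawn is `COC[C:8]([CH:3]=[CH2:2])=[N+:6]=[N-:5]>>COC[C:8]1=[CH:3][CH2:2][N:5]=[N:6]1`. The step drawn here, read from left to right, is a 1,5-electrocyclisation of a vinyldiazo compound to a 3H-pyrazole.

The new bond C2-N5 joins the two ends of that chain. C3-C8 rises to a double bond, and C2-C3 and N6-C8 drop to single bonds. The methoxymethyl group stays on C8 throughout. The product, `COC[C:8]1=[CH:3][CH2:2][N:5]=[N:6]1`, holds a five-membered ring in which N5 and N6 remain bonded to each other.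

The saddle point of this step and the minima on both sides were optimised at B3LYP-D3(BJ)/def2-SVP, and every other level named here is a single point on those geometries. How high is the barrier at each of these levels? How far does its number differ from one level to the next? And what reaction energy belongs to each?

The level is B3LYP-D3(BJ)/def2-SVP in the gas phase and the energies are given in electronic energy, unless something else is named; a barrier is counted from the reactant at its lowest located minimum.

The shifts come ahead of the barriers themselves. For the level that changes the basis set alone, going from B3LYP-D3(BJ)/def2-SVP to B3LYP-D3(BJ)/def2-TZVP//B3LYP-D3(BJ)/def2-SVP, in electronic energy in the gas phase, moves the barrier, counted from the reactant at its lowest located minimum, by 0.4 kcal/mol, which counts as about the same. Three further levels change the functional, two of them the basis set as well. Taking these in turn, going from B3LYP-D3(BJ)/def2-SVP to M06-2X/6-311+G(d,p)//B3LYP-D3(BJ)/def2-SVP, in electronic energy in the gas phase, raises the barrier, counted from the reactant at its lowest located minimum, by 2.0 kcal/mol. Next, going from B3LYP-D3(BJ)/def2-SVP to PBE0-D3(BJ)/def2-SVP//B3LYP-D3(BJ)/def2-SVP, in electronic energy in the gas phase, moves the barrier, counted from the reactant at its lowest located minimum, by 0.1 kcal/mol, which counts as about the same. For the remaining level, going from B3LYP-D3(BJ)/def2-SVP to ωB97X-D/6-311+G(d,p)//B3LYP-D3(BJ)/def2-SVP, in electronic energy in the gas phase, moves the barrier, counted from the reactant at its lowest located minimum, by 0.6 kcal/mol, which counts as about the same.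

The barriers themselves now stand in the same order, behind the value of the geometry's own level. The barrier in electronic energy above the reactant at its lowest located minimum in the gas phase, always with the saddle point and the minima on both sides as optimised at B3LYP-D3(BJ)/def2-SVP, comes to 25.8 kcal/mol at B3LYP-D3(BJ)/def2-SVP, 25.4 kcal/mol at B3LYP-D3(BJ)/def2-TZVP, 27.8 kcal/mol at M06-2X/6-311+G(d,p), 25.7 kcal/mol at PBE0-D3(BJ)/def2-SVP and 26.4 kcal/mol at ωB97X-D/6-311+G(d,p).

The product side has its own number at each level. The step from the open chain to the ring carries a reaction energy of -6.9 kcal/mol in electronic energy between the separate, relaxed molecules of the two sides at B3LYP-D3(BJ)/def2-SVP in the gas phase. In the same order as before, the single points give a reaction energy of -6.9 kcal/mol in electronic energy between the separate, relaxed molecules of the two sides at B3LYP-D3(BJ)/def2-TZVP//B3LYP-D3(BJ)/def2-SVP in the gas phase and a reaction energy of -12.4 kcal/mol in electronic energy between the separate, relaxed molecules of the two sides at M06-2X/6-311+G(d,p)//B3LYP-D3(BJ)/def2-SVP in the gas phase. The remaining two are a reaction energy of -11.8 kcal/mol in electronic energy between the separate, relaxed molecules of the two sides at PBE0-D3(BJ)/def2-SVP//B3LYP-D3(BJ)/def2-SVP in the gas phase and a reaction energy of -13.3 kcal/mol in electronic energy between the separate, relaxed molecules of the two sides at ωB97X-D/6-311+G(d,p)//B3LYP-D3(BJ)/def2-SVP in the gas phase.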